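`C[C:2](=[CH2:4])[CH2:9][S@@:3](C)=[O:7]`

Two bonds are at stake here, C4-O7 and C9-S3, and you can read them off the reaction as drawn: `C[C:2](=[CH2:4])[CH2:9][S@@:3](C)=[O:7]>>C[C:2]([CH2:4][O:7][S:3]C)=[CH2:9]`.

As drawn, from left to right, this step is a [2,3]-sigmatropic rearrangement of an allylic sulfoxide or selenoxide (the Mislow-Evans type).

What do you have on the left? An allylic sulfoxide: S3 carries a methyl group, a double bond to the oxygen O7, and the methylene carbon C9, which is joined to C2. C2 bears a methyl group and a double bond to the methylene end C4. And on the right? A sulfenate ester, with O7 between S3 and C4. Which bond is new? C4-O7 forms. Which one is gone? C9-S3 breaks. What happens to the remaining bonds of the reacting atoms? C4-C2 drops to a single bond, C2-C9 rises to a double bond, and S3-O7 drops to a single bond. Now look at S3 itself: you see a stereo mark on it in the reactant and none in the product.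

One set of geometries, optimised at B3LYP-D3(BJ)/def2-SVP, serves both levels; by reaction energy is meant the difference between the reactant and the product, each at its lowest located minimum; the energies are electronic, in the gas phase. This step's reaction energy reads -9.6 kcal/mol at B3LYP-D3(BJ)/def2-SVP and 3.8 kcal/mol at B3LYP-D3(BJ)/def2-TZVP: the reaction energy shifts by +13.4 kcal/mol; the two levels give the reaction energy opposite signs. Over 139 counted steps of this class, the median shift is +11.6 kcal/mol and eight of ten fall between +6.5 kcal/mol and +13.0 kcal/mol; this step, one of those counted, lies over that span. With a further step of this class in hand, the reaction energy at B3LYP-D3(BJ)/def2-TZVP is estimated as the one at B3LYP-D3(BJ)/def2-SVP plus 11.6 kcal/mol, usually to within 5.1 kcal/mol (how far that span reaches from its median); that margin is on the change of level alone. On this step: -9.6 kcal/mol plus 11.6 kcal/mol gives 2.0 kcal/mol; at B3LYP-D3(BJ)/def2-TZVP the calculation gives 3.8 kcal/mol, a gap of 1.8 kcal/mol, inside the margin; a step beyond the span's end nearer the median can still lie inside the margin, which is the span's longer side.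

How often such an estimate holds was counted on some computed cases of the class; for further cases it may hold less often.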